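`CC(=O)[CH:7]=[N+:4]=[N-:9].COC[CH:2]=[CH2:8]`

Notes to self on what "the barrier" means for this cycloaddition. The reacting atoms C7, N4, N9, C8 and C2 form a ring of five atoms at the transition state, with the acetyl carbonyl group s-trans to the C7-N4 double bond. The diazo compound `CC(=O)[CH:7]=[N+:4]=[N-:9]` brings C7, N4 and N9, with the acetyl group on C7. The alkene `COC[CH:2]=[CH2:8]` brings C2 and C8, with the methoxymethyl group on C2 and C8 as the methylene end. Two bonds form: C7-C2 is a new bond and N9-C8 is a new bond. C2-C8 drops to a single bond, and so does C7-N4. What comes out is the five-membered ring `COC[C@@H:2]1[C@H:7](C(C)=O)[N:4]=[N:9][CH2:8]1`, with the two nitrogens still joined by a double bond as drawn.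

One saddle point, then. How high is it, in which kind of energy, and counted from where?

Convention before any number: unless something else is named, an energy here is an electronic energy at ωB97M-V/def2-TZVP on geometries from B3LYP-D3(BJ)/def2-SVP in the gas phase, and a barrier is counted from the separated molecules. In that convention the calculation gives a 16.2 kcal/mol barrier in electronic energy above the separated molecules at ωB97M-V/def2-TZVP//B3LYP-D3(BJ)/def2-SVP in the gas phase.

Now the kind of energy, one step at a time. Zero-point energy is the vibrational energy a molecule keeps even in its lowest vibrational state. With it included I get an 18.2 kcal/mol barrier in electronic energy with zero-point energy above the separated molecules at ωB97M-V/def2-TZVP//B3LYP-D3(BJ)/def2-SVP in the gas phase. The enthalpy version is a 17.3 kcal/mol barrier in enthalpy above the separated molecules at ωB97M-V/def2-TZVP//B3LYP-D3(BJ)/def2-SVP in the gas phase. Next in line is the free energy, where the same saddle point shows a 31.9 kcal/mol barrier in free energy (harmonic, 1 atm) above the separated molecules at ωB97M-V/def2-TZVP//B3LYP-D3(BJ)/def2-SVP in the gas phase. How much does the treatment of the low modes matter? Handled the other way, the result is a 32.1 kcal/mol barrier in free energy (low modes after Grimme, 1 atm) above the separated molecules at ωB97M-V/def2-TZVP//B3LYP-D3(BJ)/def2-SVP in the gas phase. What about the standard state? Going back to the harmonic treatment and changing the standard state, the computed value is a 30.0 kcal/mol barrier in free energy (harmonic, 1 M) above the separated molecules at ωB97M-V/def2-TZVP//B3LYP-D3(BJ)/def2-SVP in the gas phase. With both changes made, it is a 30.2 kcal/mol barrier in free energy (low modes after Grimme, 1 M) above the separated molecules at ωB97M-V/def2-TZVP//B3LYP-D3(BJ)/def2-SVP in the gas phase.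

Then the starting point of the count. The two partners can form a complex ahead of the saddle point, and that complex is a zero of its own. Counting from there, the optimised structures yield a 23.7 kcal/mol barrier in electronic energy above the complex of the two partners at ωB97M-V/def2-TZVP//B3LYP-D3(BJ)/def2-SVP in the gas phase. For the free energy the corresponding entry is a 27.1 kcal/mol barrier in free energy (harmonic, 1 M) above the complex of the two partners at ωB97M-V/def2-TZVP//B3LYP-D3(BJ)/def2-SVP in the gas phase. How far apart do the two zeros lie at the level of the geometries? There, counted from the complex of the two partners the barrier in electronic energy at B3LYP-D3(BJ)/def2-SVP in the gas phase is 9.7 kcal/mol higher than counted from the separated molecules. One caution: in a basis of this size each partner borrows the other's basis functions once the two are close, which lowers the complex and the transition state by a few kcal/mol against the separated molecules (basis-set superposition).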